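Groups first, as drawn: one carbon carries a methyl group and an amino group, and its other two bonds lead to a hydroxymethyl arm and a primary amide, the two ends that react. The step as drawn is `CC(N)([C:6](N)=[O:9])[CH2:3][OH:2]>>CC(N)([CH:6](N)[OH:9])[CH:3]=[O:2]`. In this step, as in every member of its class, a carbon-hydrogen bond forms, a hydrogen-oxygen bond forms, a carbon-hydrogen bond breaks, a hydrogen-oxygen bond breaks, a carbon-oxygen single bond becomes a double bond and a carbon-oxygen double bond becomes a single bond; the members are steps that start from one molecule, all from two public data sets and recomputed here. Membership goes by the changing bonds and by which of them share an atom, not by what else the molecule bears; the largest member has 10 non-hydrogen atoms. The reactant is a single molecule with an alcohol and an amide on that shared carbon, which puts C3 and C6 one atom apart. C3 bears two hydrogens, one of them H3, and the hydroxyl oxygen O2, whose hydrogen is H2. C6 bears the amide nitrogen and the carbonyl oxygen O9. C3-H3 breaks and C6-H3 forms, handing H3 from carbon to carbon. O2-H2 breaks and O9-H2 forms, handing H2 from oxygen to oxygen. C3-O2 rises to a double bond and C6-O9 drops to a single bond. At the saddle point the reacting atoms form a ring of six atoms: C3, H3, C6, O9, H2 and O2. New in the product are an aldehyde at C3, which now bears one hydrogen, and a hydroxyl group at C6, which now bears the former H3 and an amino group where the amide was. Geometries from B3LYP-D3(BJ)/def2-SVP; on them electronic energies in the gas phase, barriers from the minimum at the reactant end of the path. The barrier of this step: 65.4 kcal/mol at B3LYP-D3(BJ)/def2-SVP; 68.2 kcal/mol at ωB97M-V/def2-TZVP; the move, +2.8 kcal/mol. That move has a median of +3.2 kcal/mol in its class (80 steps computed alike) and runs from +1.9 kcal/mol to +5.4 kcal/mol in eight of ten: this step lies inside that span. For a next step of this class computed alike, add the class's median to its barrier at B3LYP-D3(BJ)/def2-SVP and allow 2.2 kcal/mol either way for the barrier at ωB97M-V/def2-TZVP: it held in eight of ten or more of these steps. Left as it stands, this step's 65.4 kcal/mol at B3LYP-D3(BJ)/def2-SVP lies 2.8 kcal/mol from its barrier at ωB97M-V/def2-TZVP; with the median added the sum reads 68.6 kcal/mol and misses by 0.4 kcal/mol: within the allowance. This step is itself among the 80 steps counted.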